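Which bonds change in the step `[CH:1]#[N+:8][S-:5].COC(=O)[C:7](SC)=[CH2:9]>>COC(=O)[C@@:7]1(SC)[CH:1]=[N:8][S:5][CH2:9]1`, and how high is its barrier?

Two bonds have to be made, C1-C7 and S5-C9, and no bond breaks as drawn. C1-N8 drops to a double bond, and C7-C9 drops to a single bond.

The partner `[CH:1]#[N+:8][S-:5]` is a nitrile sulfide, a chain of three heavy atoms. C1 carries one hydrogen and a triple bond to N8, N8 bears a formal positive charge, and S5 at the other end bears a formal negative charge. The partner `[CH2:9]=[C:7](SC)C(=O)OC` has a double bond between C7 and C9. C9 is a methylene end, and C7 carries the methylthio group and the methyl ester group.

The two ends of the chain, C1 and S5, each find a carbon of that double bond: C1 goes to the substituted C7, and S5 goes to the methylene end C9. N8 stands between them and takes no new bond. C1 has two neighbours in the chain, its hydrogen and N8, and three in the product. S5 has N8 alone as its neighbour in the chain, and N8 and C9 in the product.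

The product `COC(=O)[C@@:7]1(SC)[CH:1]=[N:8][S:5][CH2:9]1` is neutral, and the formal charges on N8 and S5 are absent from it. Its five-membered ring holds three carbons, one nitrogen and one sulfur. C7 in that product has four different neighbours: the ring atoms C1 and C9, the sulfur of the methylthio group and the carbon of the ester group, so it is a stereocentre, drawn with one defined configuration.

Both new bonds belong to one step, a cycloaddition of the three-atom chain across the double bond. The remaining question is the height of its barrier.

Each number in a solvent rests on single points at the gas-phase geometries, in electronic energy at B3LYP-D3(BJ)/def2-SVP, and is set against the gas phase; the barrier is counted from the complex of the two partners; up to 0.5 kcal/mol counts as about the same. For this step the calculation gives a barrier of 8.7 kcal/mol in the gas phase. In acetonitrile the conductor-like model raises the barrier by 0.9 kcal/mol and SMD raises it by 0.8 kcal/mol. In toluene the conductor-like model raises the barrier by 0.4 kcal/mol and SMD raises it by 0.5 kcal/mol: both count as about the same as in the gas phase. In the conductor-like model the barrier comes out about the same in acetonitrile and in toluene: 0.5 kcal/mol apart. The charges are IAO charges. The labelled atoms are, as drawn, C1, N8 and S5 of the three-atom chain and C7 and C9 of the double bond: C1-C7 and S5-C9 form, C1-N8 drops to a double bond, and C7-C9 drops to a single bond. Signs aside, the labelled atoms bear about as much charge at the transition state as at the reactant end of the path. In every 100 steps computed alike whose labelled atoms bear about as much charge, signs aside, at the transition state, acetonitrile in the conductor-like model lowers the barrier in 47, raises it in 18 and leaves it about the same in 35: this step belongs to the 18 with the higher barrier; in SMD acetonitrile raises this step's barrier.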